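Let us start with what is drawn. The ester `CC[O:5][C:6](C)=O` has a carbonyl carbon, C6, that carries a methyl group, a carbonyl oxygen and the ethoxy oxygen O5. Its partner `[NH:9]=[O:2]` is small: a nitrogen, N9, bearing one hydrogen and joined by a double bond to the oxygen O2. In the product `CCONOC(C)=O` the nitrogen sits between the two oxygens. So the nitroxyl unit has been slipped into the acyl-oxygen link of the ester. Written with labels, the step is `CC[O:5][C:6](C)=O.[O:2]=[NH:9]>>CC[O:5][NH:9][O:2][C:6](C)=O`. C6-O5 breaks, N9-O5 forms and C6-O2 forms, while N9-O2 drops to a single bond. The reacting atoms C6, O2, N9 and O5 make up a ring of four atoms at the transition state.

What would one say from the structures alone? The forecaster reasoned that a four-centre exchange should suffer from poor orbital overlap. It thought O2 a weak nucleophile, and it thought C6 was deactivated by donation from O5. It reasoned that O5 should be a poor donor toward N9 while still attached to C6, so the forecaster expected a barrier above that of a plain carbonyl addition. For the sequence, the forecaster pictured O2 attacking C6 at the outset, since the carbonyl carbon should be the natural point of attack. Only then was O5 expected to leave C6 and swing over to N9. The forecaster argued that the product should be costly in energy, with two weak nitrogen-oxygen links and, it mistakenly thought, the ester's stabilisation gone (this is at most weakened, since O2 donates into the product's carbonyl), so the transition state was expected to lie late. The forecaster concluded that addition and oxygen transfer would be separate enough to give a path in two stages.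

Now we walk the path itself. Two conventions before any number goes on the board: unless something else is named, an energy here is an electronic energy at B3LYP-D3(BJ)/def2-SVP in the gas phase, and a barrier is counted from the complex of the two partners, and bond orders are Wiberg bond orders in the IAO basis.

We look at the four-atom ring at the top of the climb, where all three bonds to watch are partial: at 52% of the stretch of the path in which the bonds change the electronic energy at B3LYP-D3(BJ)/def2-SVP in the gas phase is 56.4 kcal/mol above the complex of the two partners, with N9-O5 at 1.79 Å (bond order 0.57), C6-O2 at 1.81 Å (0.41), C6-O5 at 1.85 Å (0.42). This is where the summit sits, and on that question of position the blind forecast that the transition state would be late does not hold: judged by how far the bond changes have come, the transition state is central.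

Which of the two bonds at C6 moves ahead of the other? The forecast that C6-O2 would change before C6-O5 along the path does not hold: along the path C6-O2 lags behind C6-O5.

How high is the summit? The calculation finds a barrier in electronic energy above the complex of the two partners at B3LYP-D3(BJ)/def2-SVP in the gas phase that comes to 56.4 kcal/mol. A single-point energy on the same geometry yields a barrier in electronic energy above the complex of the two partners at ωB97M-V/def2-TZVP//B3LYP-D3(BJ)/def2-SVP in the gas phase that comes to 60.3 kcal/mol. For the height, then, the blind forecast of 45.0 kcal/mol for the barrier in electronic energy above the complex of the two partners at B3LYP-D3(BJ)/def2-SVP in the gas phase came out 11.4 kcal/mol too low.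

Next we go to the product end of the stretch and look at the same three contacts again, with the ethoxy oxygen now on nitrogen: at 99% of the stretch of the path in which the bonds change the electronic energy at B3LYP-D3(BJ)/def2-SVP in the gas phase is 28.5 kcal/mol above the complex of the two partners, with N9-O5 at 1.41 Å (bond order 1.01), C6-O2 at 1.42 Å (0.90), C6-O5 at 2.22 Å (0.06).

That leaves the profile of the path between these two points. Regarding its shape, the blind forecast that the path would run in two stages does not hold: the path has a single stage.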